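At the reactant end of the path, before any bond has started to change, the molecule is a closed five-membered ring of one oxygen and four carbons. The step, with its reacting atoms labelled, is `COC(=O)O[C:9]1=[C:3](C(=O)OC)[C:5](=[O:10])[C:6](=[O:1])[O:4]1>>COC(=O)O[C:9]([C:3](C(=O)OC)=[C:5]=[O:10])=[O:4].[C-:6]#[O+:1]`. As drawn, from left to right, this step is a loss of carbon monoxide from a furan-2,3-dione to an alpha-oxoketene. Around the ring of the reactant the atoms run O4, C9, C3, C5, C6 and back to O4. O4 is the ring oxygen, held by single bonds to C9 and to C6. C9 and C3 share the one carbon-carbon double bond of the ring. C5 and C6 are adjacent carbonyl carbons: C5 carries O10 and C6 carries O1, and C6 with O1 and O4 forms a cyclic ester. C9 bears a methyl carbonate group, attached through an oxygen outside the ring, and so C9 is bonded to two oxygens, O4 and that carbonate oxygen. C3 bears a methyl ester group, attached through its carbonyl carbon, and so C3 stands next to two carbonyl carbons, C5 and the ester carbon. No ring atom bears a hydrogen. The atoms of the carbonate group and of the ester group appear unchanged on both sides of the reaction as drawn.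

Two bonds break, O4-C6 and C6-C5, and both of them are bonds of C6. No bond forms between atoms that were apart in the reactant. C6 keeps O1 alone as its partner, and the two atoms depart as `[C-:6]#[O+:1]`, drawn with a triple bond between them. The ring is gone, and what remains is the open chain `COC(=O)O[C:9](=[O:4])[C:3](=[C:5]=[O:10])C(=O)OC`. In that chain O4-C9 rises to a double bond, and O4 is now a carbonyl oxygen that ends the chain at C9. C3-C9 drops to a single bond. C5-C3 rises to a double bond. C5 now has two neighbours, C3 and O10, and these three atoms make up the ketene unit. C9 still holds the carbonate oxygen, and C3 still holds the ester group, between C9 and C5. A bond's progress is the share made of its change in Wiberg bond order from end to end of the path; the energies, electronic, in the gas phase, at B3LYP-D3(BJ)/def2-SVP, count from the minimum at the reactant end of the path. 20.1 kcal/mol up to the saddle point, +5.8 kcal/mol from end to end of the path. The saddle point has O4-C6 at 2.11 Å (bond order 0.21) and C6-C5 at 2.01 Å (bond order 0.41). The 158 steps of its class, computed alike, have a median of 69% for how far the two breaking bonds have come at the saddle point, and eight of ten lie between 65% and 74%; here it is 65% on the mean: this step lies at the lower edge of that span, within a point of its end. Up to a reaction energy of +18.8 kcal/mol, their median, these steps make up the less uphill half, with saddle points at a median of 67%; the other half at 72%: in this class the bonds have come less far at the saddle points of the less uphill steps; this step is of the less uphill half. Three classes computed alike, in the order of their median reaction energies, each with that median and with the median of how far the bonds have come at its saddle points: 233 steps of the kind a 1,3-dipolar cycloaddition of a diazo compound to an alkyne: -44.0 kcal/mol, 27%; 209 steps of the kind a four-electron ring opening of a 2H-oxete: -27.6 kcal/mol, 48%; this step's own class, 158 steps: +18.8 kcal/mol, 69%. In 78 of every 100 steps of this step's class the bond that stands in O4-C6's place is further along at the saddle point than the one in C6-C5's, in 0 the other way round; in 22 the two are level or no call can be made; in this step O4-C6 is the further along. A next step of this step's class has 5 points to allow for around the class's median: eight of ten or more of its steps keep within that; less far the less uphill that next step is.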